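I start with what is drawn. The reaction is `C[CH2:1][OH:4].COc1cccc([C:5](C(F)(F)F)=[O:2])c1>>C[CH:1]=[O:4].COc1cccc([C@H:5](C(F)(F)F)[OH:2])c1`. I take the left molecule. C1 carries a methyl group, a further hydrogen, H1 and the oxygen O4. O4 carries H4. Now the right molecule. C5 carries a trifluoromethyl group and a benzene ring, and it is double-bonded to O2. The ring has a methoxy group meta to the ring carbon that bears C5. Across the arrow, C1 is double-bonded to O4, and it has lost H1. O4 has lost H4. C5 now holds the former H1, and O2 holds the former H4. That gives me the list. H1-C5 forms. H4-O2 forms. H1-C1 breaks. O4-H4 breaks. C1-O4 rises to a double bond, and C5-O2 drops to a single bond. So H1 travels from C1 to C5, and H4 travels from O4 to O2. The methyl group, the ring and the trifluoromethyl group stay as drawn.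

The step drawn here, read from left to right, is an uncatalysed transfer of two hydrogens from an alcohol to a carbonyl group.

Two things stay open for me: where the transition state lies, and how the bonds change against each other. I will walk the path and settle each in turn. I fix my terms. By bond order is meant the Wiberg bond order in the IAO basis. Unless the sentence names something else, read every energy as electronic energy at B3LYP-D3(BJ)/def2-SVP in the gas phase and every barrier as measured from the complex of the two partners.

I turn to the four bonds around H1 and H4. In the calculation, once 23% of the stretch of the path in which the bonds change lies behind, the electronic energy at B3LYP-D3(BJ)/def2-SVP in the gas phase has come to 11.8 kcal/mol above the complex of the two partners; H1-C5 measures 1.80 Å (bond order 0.08), H4-O2 measures 1.58 Å (0.12), H1-C1 measures 1.11 Å (0.85), O4-H4 measures 0.98 Å (0.75).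

Where does the transition state lie? The transition state is reached at 56% of the stretch of the path in which the bonds change. For its height, the calculation finds a barrier that comes to 26.3 kcal/mol in electronic energy above the complex of the two partners at B3LYP-D3(BJ)/def2-SVP in the gas phase. Beside it I set a barrier that comes to 31.6 kcal/mol in electronic energy above the complex of the two partners at ωB97M-V/def2-TZVP//B3LYP-D3(BJ)/def2-SVP in the gas phase. I note both heights and move on.

How far have the bond changes come there? Judged by how far the bond changes have come at the transition state, 51% on average (under 40% early, over 60% late), the transition state is central; the per cent of the stretch says where it lies on the way, which is another measure.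

Do H1-C5 and H4-O2 change together or one after the other? Along the path H1-C5 and H4-O2 change together. And how do all four bonds stand against each other at the transition state? H1-C5, H4-O2, H1-C1 and O4-H4 are about equally far along at the transition state. The path runs in one stage.

I go back to H1 and H4 on the other side of the transition state. There, once 76% of the stretch of the path in which the bonds change lies behind, the electronic energy at B3LYP-D3(BJ)/def2-SVP in the gas phase has come to 15.4 kcal/mol above the complex of the two partners; H1-C5 measures 1.12 Å (bond order 0.78), H4-O2 measures 0.99 Å (0.70), H1-C1 measures 1.64 Å (0.12), O4-H4 measures 1.49 Å (0.17). At 76% of that stretch the path is not yet at its end: the energy there lies 21.5 kcal/mol above the minimum at the product end of the path. The step comes with a -6.1 kcal/mol reaction energy in electronic energy between the minima at the two ends of the path at B3LYP-D3(BJ)/def2-SVP in the gas phase.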